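The vinyl member: `C=C[N:7]=[N+:8]=[N-:6].C[C:2](C(=O)C(F)(F)F)=[CH2:9]>>C=C[N:7]1[N:8]=[N:6][C@:2](C)(C(=O)C(F)(F)F)[CH2:9]1`. The ethyl member: `CC[N:7]=[N+:8]=[N-:6].C[C:2](C(=O)C(F)(F)F)=[CH2:9]>>CC[N:7]1[N:8]=[N:6][C@:2](C)(C(=O)C(F)(F)F)[CH2:9]1`.

Taken from left to right as drawn, the one reaction is a 1,3-dipolar cycloaddition of an azide to an alkene and so is the other.

The single change between the two structures is the group on N7: a vinyl group in the vinyl member, an ethyl group in the ethyl member. The vinyl group has a carbon-carbon double bond of its own; the ethyl group has single bonds throughout. Left-hand side of each reaction: two separate molecules, an azide with the chain N7, N8, N6, and one alkene, the same in both members, with its double bond between C9 and C2. C9 is a methylene end. C2 bears a methyl group and a carbonyl group carrying a trifluoromethyl group. Right-hand side of each: one molecule, with a five-membered ring of N7, N8, N6, C2 and C9. Two bonds are new there: N7-C9 forms and N6-C2 forms. N7-N8 drops to a single bond, and C9-C2 drops to a single bond. The formal charges on N8 and N6 are gone. The changed group sits directly on N7, an atom whose bonds change, on both sides of each reaction. On the right-hand side, N7 holds that group, N8 and C9.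

One definition serves both members: right-hand side less left-hand side, taken between the separate, relaxed molecules of the two sides; reaction energies are ranked with their signs, the more negative being the lower, and not ranked at 1.0 kcal/mol or less apart; only the level changes; the reaction energies stay electronic and in the gas phase; the four numbers rest on the structures optimised at B3LYP-D3(BJ)/def2-SVP. Taken at M06-2X/def2-TZVP, the reaction energy is -25.0 kcal/mol in the vinyl member's case and -23.1 kcal/mol in the ethyl member's; the difference comes to 1.9 kcal/mol, and the lower value belongs to the vinyl member. At ωB97M-V/def2-TZVP the reaction energy of the vinyl member is -28.7 kcal/mol and that of the ethyl member -26.9 kcal/mol; the two differ by 1.8 kcal/mol, with the vinyl member the lower. The ethyl member's reaction energy less the vinyl member's equals the energy of an exchange on paper, in which the ethyl member's reaction runs forwards and the vinyl member's backwards. As the level changes, the vinyl member's reaction energy shifts by -3.7 kcal/mol, the ethyl member's by -3.8 kcal/mol; the difference between the two changes by 0.1 kcal/mol, from +1.9 kcal/mol to +1.8 kcal/mol. For 490 pairs from 505 reactions of the class, this change of level shifts a reaction energy by 3.4 kcal/mol and the difference within a pair by 0.2 kcal/mol, median sizes; in eight pairs out of ten the difference changes by at most 0.4 kcal/mol; for the 333 pairs that can be ranked at M06-2X/def2-TZVP, the ranking at ωB97M-V/def2-TZVP is the same in 317, reversed in none and too close to call in 16; this pair was itself counted. For a pair of the class that was not counted, estimate the difference at ωB97M-V/def2-TZVP by the one at M06-2X/def2-TZVP; eight times out of ten the two lie within 0.4 kcal/mol; the lower member stays the lower in 317 of 333 pairs that can be ranked; one reaction energy alone shifts by 3.4 kcal/mol in the median, at least double the 0.2 kcal/mol of a difference; the counts compare one setting with the other and give no verdict on either level. This pair: a change of 0.1 kcal/mol in the difference, within the 0.4 kcal/mol that covers eight pairs in ten; the vinyl member stays the lower member, at M06-2X/def2-TZVP and at ωB97M-V/def2-TZVP.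

How often such an estimate holds was counted on some computed cases of the class; for further cases it may hold less often.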